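`COC(=O)[C:2](C#N)=[N+:4]=[N-:5].C1[CH:8]=[CH:9]1`

Ring first: at the saddle point the reacting atoms C2, N4, N5, C9 and C8 form a ring of five atoms, with the ester carbonyl group s-trans to the reacting C2-N4 double bond. The whole step is `COC(=O)[C:2](C#N)=[N+:4]=[N-:5].C1[CH:8]=[CH:9]1>>COC(=O)[C@:2]1(C#N)[N:4]=[N:5][C@H:9]2C[C@@H:8]12`.

What the drawings say. The diazo compound `COC(=O)[C:2](C#N)=[N+:4]=[N-:5]` carries an ester group and a cyano group on C2; N4 bears the formal positive charge and the terminal N5 the negative one. The partner `C1[CH:8]=[CH:9]1` is a three-membered carbon ring with its double bond between C8 and C9. In the product `COC(=O)[C@:2]1(C#N)[N:4]=[N:5][C@H:9]2C[C@@H:8]12` C2-C8 is a new bond and N5-C9 is a new bond. C2-N4 drops to a single bond. C8-C9 drops to a single bond too. The small carbon ring stays intact and ends up fused to the new ring along the C8 and C9 edge. No formal charges are left in the product.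

Note to self on how the numbers were made: the saddle point and the minima on both sides were optimised once, at B3LYP-D3(BJ)/def2-SVP, and every other level is a single point on those structures.

Questions to keep open while reading on. How high is the barrier at the level of the geometries? What does each of the other levels give for it? Which way, and by how much, does each differ from the geometries' own level?

Convention for everything below: the level is B3LYP-D3(BJ)/def2-SVP in the gas phase and the energies are given in electronic energy, unless something else is named; a barrier is counted from the separated molecules.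

Barriers, all levels side by side: on the geometries optimised at B3LYP-D3(BJ)/def2-SVP, the saddle point's and those of the minima on both sides, the barrier in electronic energy above the separated molecules in the gas phase comes to 9.6 kcal/mol at B3LYP-D3(BJ)/def2-SVP, 15.8 kcal/mol at B3LYP/6-31G(d), 17.1 kcal/mol at B3LYP/def2-SVP, 8.2 kcal/mol at B3LYP-D3(BJ)/6-31G(d) and 14.7 kcal/mol at ωB97X-D/6-311+G(d,p).

Now the shifts, one level at a time. Plain hybrid with the Pople basis: set against B3LYP-D3(BJ)/def2-SVP, B3LYP/6-31G(d)//B3LYP-D3(BJ)/def2-SVP raises the barrier, counted from the separated molecules, by 6.2 kcal/mol, both in electronic energy in the gas phase. Same hybrid, other basis: set against B3LYP-D3(BJ)/def2-SVP, B3LYP/def2-SVP//B3LYP-D3(BJ)/def2-SVP raises the barrier, counted from the separated molecules, by 7.6 kcal/mol, both in electronic energy in the gas phase. With the correction term kept and the Pople basis: set against B3LYP-D3(BJ)/def2-SVP, B3LYP-D3(BJ)/6-31G(d)//B3LYP-D3(BJ)/def2-SVP lowers the barrier, counted from the separated molecules, by 1.3 kcal/mol, both in electronic energy in the gas phase. For the remaining level, set against B3LYP-D3(BJ)/def2-SVP, ωB97X-D/6-311+G(d,p)//B3LYP-D3(BJ)/def2-SVP raises the barrier, counted from the separated molecules, by 5.2 kcal/mol, both in electronic energy in the gas phase.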